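Two new bonds have to be made in `CC(=O)[CH:4]=[N+:8]=[N-:3].CO/[CH:2]=[CH:6]/C>>CO[C@H:2]1[N:3]=[N:8][C@@H:4](C(C)=O)[C@@H:6]1C`: C4-C6 and N3-C2. As drawn, from left to right, this step is a 1,3-dipolar cycloaddition of a diazo compound to an alkene.

The diazo compound `CC(=O)[CH:4]=[N+:8]=[N-:3]` is a three-carbon ketone with the diazo group on an end carbon. That end carbon is C4: it carries one hydrogen and the acetyl group, and it is double-bonded to N8. N8 carries the formal positive charge and is double-bonded in turn to the terminal nitrogen N3, which carries the formal negative charge. The other molecule, `C/[CH:6]=[CH:2]/OC`, is a small enol ether with four carbons in all. Its double bond runs between C2 and C6. C2 carries the methoxy group and one hydrogen, C6 carries a methyl group and one hydrogen, and the methoxy and methyl groups are drawn trans across the double bond.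

The new bond C4-C6 joins the diazo carbon to the methyl-bearing alkene carbon, and the new bond N3-C2 joins the terminal nitrogen to the methoxy-bearing carbon. C4-N8 drops to a single bond. C6-C2 drops to a single bond as well. N8-N3 is drawn as a double bond on both sides of the arrow.

The product holds a new five-membered ring with two adjacent nitrogens, and N8 and N3 carry no formal charge there. The acetyl group stays on C4, the methyl group on C6 and the methoxy group on C2, and each of these three ring carbons keeps its one hydrogen and is drawn with defined stereochemistry.

Both barriers are electronic energies in the gas phase, counted from the separated molecules, on geometries from B3LYP-D3(BJ)/def2-SVP. 25.6 kcal/mol at B3LYP/def2-SVP, 17.2 kcal/mol at B3LYP-D3(BJ)/def2-SVP: this step's barrier moves by -8.4 kcal/mol between the two. Among the 633 steps of its class computed alike the median move is -8.4 kcal/mol; between -10.2 kcal/mol and -6.8 kcal/mol lie eight of ten: this step lies inside that span. What to allow for on a next step of this class computed alike: 1.8 kcal/mol around the barrier at B3LYP/def2-SVP with the class's median added, as in eight of ten or more of these steps. On this step itself 25.6 kcal/mol with the median added gives 17.2 kcal/mol, 0.0 kcal/mol from the 17.2 kcal/mol at B3LYP-D3(BJ)/def2-SVP: within that allowance.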